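`C[N-:2][N+:4]#[C:1]C(F)(F)F.C[CH:9]=[CH2:3]`

Five atoms make the ring at the saddle point: C1, N4, N2, C9 and C3. I walk round it once. C1 carries the trifluoromethyl group and is drawn triple-bonded to N4. N4 holds the positive charge. N2 holds the negative charge and carries a methyl group. That is the first partner, `C[N-:2][N+:4]#[C:1]C(F)(F)F`. The second partner, `[CH2:3]=[CH:9]C`, brings two carbons. C3 is a methylene end. C9 carries a methyl group. C3-C9 is drawn as a double bond.

Now I list the changes. C1-C3 forms. N2-C9 forms. C3-C9 drops to a single bond. C1-N4 is drawn triple on the left and double on the right. N2 and N4 carry no formal charge in the drawn product, `C[C@H]1CC(C(F)(F)F)=NN1C`. I have the atoms, and I commit to them. As drawn, from left to right, this step is a 1,3-dipolar cycloaddition of a nitrile imine to an alkene.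

Next I fix the geometry. The saddle point and the minima on both sides were optimised at B3LYP-D3(BJ)/def2-SVP. I keep those geometries. Each of the other two levels, M06-2X/6-31G(d) and PBE0-D3(BJ)/def2-TZVP, is a single point on them.

My questions are plain. How high is the saddle point above the separated molecules? How far apart are the numbers from level to level? What energy separates the two sides of the step? Where does the complex of the two partners stand? The level is B3LYP-D3(BJ)/def2-SVP in the gas phase and the energies are given in electronic energy, unless something else is named; a barrier is counted from the separated molecules.

I take the shifts first, one level at a time. Set against B3LYP-D3(BJ)/def2-SVP, M06-2X/6-31G(d)//B3LYP-D3(BJ)/def2-SVP raises the barrier, counted from the separated molecules, by 2.9 kcal/mol, both in electronic energy in the gas phase. I note that and open the next level. Set against B3LYP-D3(BJ)/def2-SVP, PBE0-D3(BJ)/def2-TZVP//B3LYP-D3(BJ)/def2-SVP raises the barrier, counted from the separated molecules, by 2.5 kcal/mol, both in electronic energy in the gas phase.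

Now I want the barriers themselves. The barrier in electronic energy above the separated molecules in the gas phase, always with the saddle point and the minima on both sides as optimised at B3LYP-D3(BJ)/def2-SVP, comes to 1.7 kcal/mol at B3LYP-D3(BJ)/def2-SVP, 4.6 kcal/mol at M06-2X/6-31G(d) and 4.2 kcal/mol at PBE0-D3(BJ)/def2-TZVP.

Now I look at the two ends of the step, the separate molecules on one side and the closed ring on the other. The calculation puts the step at a reaction energy of -71.5 kcal/mol in electronic energy between the separate, relaxed molecules of the two sides at B3LYP-D3(BJ)/def2-SVP in the gas phase. Next comes a reaction energy of -79.9 kcal/mol in electronic energy between the separate, relaxed molecules of the two sides at M06-2X/6-31G(d)//B3LYP-D3(BJ)/def2-SVP in the gas phase. Then comes a reaction energy of -74.8 kcal/mol in electronic energy between the separate, relaxed molecules of the two sides at PBE0-D3(BJ)/def2-TZVP//B3LYP-D3(BJ)/def2-SVP in the gas phase.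

One point remains, and I go back to the start of the path. What climb leads from the two partners, once they have met, to the saddle point? I write down a 7.3 kcal/mol barrier in electronic energy above the complex of the two partners at B3LYP-D3(BJ)/def2-SVP in the gas phase. Counted from the complex of the two partners the barrier in electronic energy at B3LYP-D3(BJ)/def2-SVP in the gas phase is 5.6 kcal/mol higher than counted from the separated molecules. The depth of the complex is no sharp number here: in a double-zeta basis close partners borrow each other's basis functions, and that lowers both the complex and the transition state by a few kcal/mol against the separated molecules.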